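`CC[C:8](C)=[N+:9]=[N-:3].CO[C:6]#[CH:4]>>CC[C@:8]1(C)[N:9]=[N:3][CH:4]=[C:6]1OC`

`CC[C:8](C)=[N+:9]=[N-:3].C[C:6]#[CH:4]>>CC[C@@:8]1(C)[N:9]=[N:3][CH:4]=[C:6]1C`

Each of the two reactions drawn here, read from left to right, is a 1,3-dipolar cycloaddition of a diazo compound to an alkyne.

In the methoxy member and the methyl member alike, the diazo compound is the same molecule: a chain of C8, N9 and N3, in which C8 carries an ethyl group and a methyl group, N9 bears a formal positive charge and the terminal N3 a formal negative charge. Each alkyne has a triple bond between C4 and C6, and C4 carries a hydrogen atom. In both reactions two bonds form, C8-C6 and N3-C4, joining the two ends of the diazo chain to the two alkyne carbons. No atom is lost from either molecule. C8-N9 drops to a single bond, and C6-C4 goes from a triple to a double bond. The one group that is changed sits directly on C6, an atom at which a new bond forms: the methoxy member has a methoxy group there, attached through its oxygen atom, and the methyl member has a methyl group, attached through its carbon atom. Each product is an uncharged five-membered ring running C8, N9, N3, C4, C6, with a double bond between the two nitrogen atoms; C8 retains its ethyl and methyl groups, C4 its hydrogen atom and C6 the changed group.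

Both media use one set of geometries, optimised in the gas phase; no lower barrier is named where the two lie within 1.0 kcal/mol; the zero of both barriers is the separated molecules; the numbers compared are electronic energies at B3LYP-D3(BJ)/def2-SVP.

For the methoxy member the barrier in the gas phase is 6.9 kcal/mol, for the methyl member it is 12.0 kcal/mol: the methoxy member has the lower barrier, by 5.1 kcal/mol.

In a conductor-like polarizable continuum model of toluene the calculation gives 8.1 kcal/mol for the methoxy member and 12.7 kcal/mol for the methyl member; the gap is 4.6 kcal/mol, and the lower barrier is the methoxy member's.

Going from the gas phase to the conductor-like model of toluene, the barrier of the methoxy member moves by +1.2 kcal/mol, that of the methyl member by +0.7 kcal/mol: the gap (the methyl member's barrier less the methoxy member's) goes from +5.1 kcal/mol to +4.6 kcal/mol and so moves by 0.5 kcal/mol.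

With 326 pairs of 312 reactions of this class counted, a single barrier moves by a median of 0.9 kcal/mol, the gap of a pair by a median of 0.3 kcal/mol, signs left aside; eight of ten gaps stay within 0.7 kcal/mol; of the 225 pairs whose gap is called in the gas phase, the order in the conductor-like model of toluene is the same in 211, the reverse in none and too close to call in 14; the count takes in this pair too.

Should a further pair of this class come up, carry the gap over from the gas phase to the conductor-like model of toluene unchanged and allow 0.7 kcal/mol, which covers eight cases of ten; the barriers themselves move at least twice as far: 0.9 kcal/mol in the median against 0.3 kcal/mol; how true the continuum model is lies outside these numbers.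

The gap of this pair moves by 0.5 kcal/mol, which lies within the 0.7 kcal/mol that covers eight cases of ten; the order of the two holds, with the methoxy member the lower in the gas phase as in the conductor-like model of toluene.

How often such an estimate holds was counted on some computed cases of the class; for further cases it may hold less often.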